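`[CH2:8]=[S+:1][O-:9].C[C:2](C)=[CH:7]C(F)(F)F`

The alkene carbon C2 carries two methyl groups, and its neighbour C7 carries one hydrogen and a trifluoromethyl group. In the other molecule a methylene end, C8, is doubly bonded to S1, which bears a formal positive charge, and S1 is bonded to O9, which bears a formal negative charge. The step as drawn is `[CH2:8]=[S+:1][O-:9].C[C:2](C)=[CH:7]C(F)(F)F>>C[C:2]1(C)[CH2:8][S:1][O:9][C@@H:7]1C(F)(F)F`. The step drawn here, read from left to right, is a 1,3-dipolar cycloaddition of a sulfine (a thiocarbonyl oxide) to an alkene. Reading the two sides atom by atom, C8 ends up bonded to C2, the carbon with the two methyl groups, and O9 ends up bonded to C7, the carbon with the trifluoromethyl group. Two bonds form, C8-C2 and O9-C7, while C8-S1 and C2-C7 each drop to a single bond. The product is a five-membered ring of C2, C8, S1, O9 and C7. At the saddle point the reacting atoms form a ring of five atoms, and its shape is exo, with the trifluoromethyl group as the reference group.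

The saddle point and the minima on both sides were optimised at B3LYP-D3(BJ)/def2-SVP, and each other level here is a single point on those geometries. How far does the barrier differ from level to level? Which way does each shift go? And what of the reaction energy?

Barriers are counted from the separated molecules; unless something else is named they are given in electronic energy, in the gas phase, at B3LYP-D3(BJ)/def2-SVP. The four other levels come in two pairs, each pair with one functional and two basis sets. In the first pair, going from B3LYP-D3(BJ)/def2-SVP to M06-2X/6-31G(d)//B3LYP-D3(BJ)/def2-SVP, in electronic energy in the gas phase, raises the barrier, counted from the separated molecules, by 2.9 kcal/mol. With the second basis set of that pair, going from B3LYP-D3(BJ)/def2-SVP to M06-2X/def2-TZVP//B3LYP-D3(BJ)/def2-SVP, in electronic energy in the gas phase, raises the barrier, counted from the separated molecules, by 11.8 kcal/mol. In the other pair, going from B3LYP-D3(BJ)/def2-SVP to PBE0-D3(BJ)/def2-SVP//B3LYP-D3(BJ)/def2-SVP, in electronic energy in the gas phase, moves the barrier, counted from the separated molecules, by 0.2 kcal/mol, which counts as about the same. With the second basis set of the other pair, going from B3LYP-D3(BJ)/def2-SVP to PBE0-D3(BJ)/def2-TZVP//B3LYP-D3(BJ)/def2-SVP, in electronic energy in the gas phase, raises the barrier, counted from the separated molecules, by 8.9 kcal/mol. The barriers themselves come next, in the same order of levels. With the saddle point and the minima on both sides kept as optimised at B3LYP-D3(BJ)/def2-SVP, the barrier in electronic energy above the separated molecules in the gas phase comes to 11.5 kcal/mol at B3LYP-D3(BJ)/def2-SVP, 14.4 kcal/mol at M06-2X/6-31G(d), 23.3 kcal/mol at M06-2X/def2-TZVP, 11.3 kcal/mol at PBE0-D3(BJ)/def2-SVP and 20.4 kcal/mol at PBE0-D3(BJ)/def2-TZVP.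

Now the reaction energies. For the step as a whole, the calculation finds a reaction energy of -43.3 kcal/mol in electronic energy between the separate, relaxed molecules of the two sides at B3LYP-D3(BJ)/def2-SVP in the gas phase. The first pair of single-point levels gives a reaction energy of -52.6 kcal/mol in electronic energy between the separate, relaxed molecules of the two sides at M06-2X/6-31G(d)//B3LYP-D3(BJ)/def2-SVP in the gas phase and a reaction energy of -34.9 kcal/mol in electronic energy between the separate, relaxed molecules of the two sides at M06-2X/def2-TZVP//B3LYP-D3(BJ)/def2-SVP in the gas phase. The other pair gives a reaction energy of -50.3 kcal/mol in electronic energy between the separate, relaxed molecules of the two sides at PBE0-D3(BJ)/def2-SVP//B3LYP-D3(BJ)/def2-SVP in the gas phase and a reaction energy of -32.2 kcal/mol in electronic energy between the separate, relaxed molecules of the two sides at PBE0-D3(BJ)/def2-TZVP//B3LYP-D3(BJ)/def2-SVP in the gas phase.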